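The step as drawn, `CC(C)[n:4]1[n:6][c:8](C)[o:1][c:9]1=O>>CC(C)[N-:4][N+:6]#[C:8]C.O=[C:9]=[O:1]`, has an isopropyl group on N4, a methyl group on C8 and a carbonyl oxygen on C9. The step drawn here, read from left to right, is a loss of carbon dioxide from a 1,3,4-oxadiazol-2(3H)-one to a nitrile imine.

The reactant, `C[c:8]1[n:6][n:4](C(C)C)[c:9](=O)[o:1]1`, is a five-membered ring of two nitrogens, two carbons and one oxygen. Going round it, N4 is joined to N6, N6 to C8, C8 to O1, O1 to C9, and C9 back to N4. N6 bears no substituent. The product side holds two separate molecules. The nitrile imine `C[C:8]#[N+:6][N-:4]C(C)C` is an open chain running from the methyl carbon through C8 and N6 to N4, with a formal positive charge on N6 and a formal negative charge on N4. The other molecule, carbon dioxide `O=[C:9]=[O:1]`, is C9 with O1 on one side and the carbonyl oxygen on the other. Two bonds break: C8-O1 and N4-C9. No new bond joins atoms that were apart in the ring. C9-O1 rises to a double bond. C8-N6 is drawn as a triple bond in the nitrile imine.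

The comparison is of electronic energies in the gas phase; one set of geometries, optimised at B3LYP-D3(BJ)/def2-SVP, serves both levels; reaction energies are differences between the separate, relaxed molecules of the two sides. For this step the calculation gives a reaction energy of 52.3 kcal/mol at M06-2X/def2-TZVP and of 54.4 kcal/mol at ωB97M-V/def2-TZVP: the reaction energy shifts by +2.1 kcal/mol. Over 111 counted steps of this class, the median shift is +2.5 kcal/mol and eight of ten fall between +1.6 kcal/mol and +3.8 kcal/mol; this step, one of those counted, lies inside that span. Given a further step of the class, add 2.5 kcal/mol to its reaction energy at M06-2X/def2-TZVP to estimate the one at ωB97M-V/def2-TZVP, with a margin of 1.3 kcal/mol, that span's farthest reach from its median; such a margin covers the move from one level to the other and says nothing of the error left at the second. Worked on this step, 52.3 kcal/mol plus 2.5 kcal/mol makes 54.8 kcal/mol; at ωB97M-V/def2-TZVP the calculation gives 54.4 kcal/mol, a gap of 0.4 kcal/mol, inside the margin.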